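The forecaster thought first of a cycloaddition in which a three-atom unit closes onto a ring alkene. Before that reasoning is retold, the names have to be fixed: partner A is `[CH2-:9]/[N+:5](C)=[CH:3]\C#N`, which bears C3, N5 and C9, and partner B is `[CH:4]1=[CH:8]C1`, which bears C4 and C8. As drawn, N5 carries a methyl group, C9 is a bare methylene end with the formal negative charge, and C3 carries a cyano group. C4 and C8 are the doubly bonded carbons of a three-membered ring. In the product `C[N:5]1[CH2:9][C@H:4]2C[C@H:8]2[C@H:3]1C#N` the new bonds are C3-C8 and C9-C4, and a five-membered ring with nitrogen in it shares C4 and C8 with the surviving three-membered ring. The transition state treated here is the exo one.

What would somebody who sees only these drawings say about the barrier? The forecaster reasoned that the bent double bond of the small ring should make it an eager reaction partner. It reasoned that bending C4 and C8 toward the new bonds should cost that ring nothing to speak of. The forecaster pictured electron donation running from the ylide into the alkene. From both thoughts it expected an easy climb out of the complex and a transition state that would come early.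

What about the two lengths? The forecaster argued that the cyano group should draw charge away from C3, so that C9 would be the more nucleophilic end. It therefore expected the contact at the methylene end to be the tighter one at the saddle point, and that the contact at the cyano-bearing end would trail it.

The geometry has to be known before anything else. At the cyano-bearing end, the optimised saddle point has C3-C8 at 2.72 Å at the transition state. The forecast of 2.45 Å for C3-C8 is 0.27 Å shorter than the calculated value. Then the methylene end, where the same structure shows C9-C4 at 2.50 Å. For this second contact, the forecast of 2.25 Å for C9-C4 is 0.25 Å shorter than the calculated value. Side by side, C3-C8 at the transition state, 2.72 Å, is longer than C9-C4, 2.50 Å. What do these contacts become? Followed to its end, the path arrives at C3-C8 at 1.55 Å at the product end of the path and C9-C4 at 1.54 Å.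

A length alone does not tell how much bonding there is, and a definition is needed: by bond order is meant the Wiberg bond order in the IAO basis, by charge the IAO charge, at B3LYP-D3(BJ)/def2-SVP. By that count, C3-C8 has made 12% of its change in bond order at the transition state, and C9-C4 has made 16% of its change in bond order. The bonds already present can be asked too: the calculation finds C8-C4 with a bond order of 1.74 and C9-N5 with a bond order of 1.42. On where the saddle point lies along the way, the blind forecast that the transition state would be early holds: the transition state is early.

How much charge passes between the two molecules? At this point partner A has given up 0.06 e of charge at the transition state.

Now the energies, and with them a convention: what follows is electronic energy at ωB97M-V/def2-TZVP on geometries from B3LYP-D3(BJ)/def2-SVP in the gas phase wherever nothing else is named, with each barrier counted from the complex of the two partners. How much does it take to bend each molecule into its shape at the saddle point? Here the electronic distortion energy of partner A at B3LYP-D3(BJ)/def2-SVP in the gas phase, 3.5 kcal/mol, and that of partner B, 3.1 kcal/mol, are about the same. Against this stands an electronic interaction energy of -11.1 kcal/mol between the two distorted partners at the transition state at B3LYP-D3(BJ)/def2-SVP in the gas phase. The whole step ends with a reaction energy of -81.2 kcal/mol in electronic energy between the minima at the two ends of the path at ωB97M-V/def2-TZVP//B3LYP-D3(BJ)/def2-SVP in the gas phase. What remains is the climb itself, which comes out as a 2.4 kcal/mol barrier in electronic energy above the complex of the two partners at ωB97M-V/def2-TZVP//B3LYP-D3(BJ)/def2-SVP in the gas phase. The blind forecast of 6.5 kcal/mol for the barrier in electronic energy above the complex of the two partners at ωB97M-V/def2-TZVP//B3LYP-D3(BJ)/def2-SVP in the gas phase lies 4.1 kcal/mol over the calculated value.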